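Read from the drawing, `C=C[N:1]=[N+:7]=[N-:8].C[C:5](C)=[CH2:9]>>C=C[N:1]1[N:7]=[N:8][CH2:9][C:5]1(C)C` has a vinyl group on N1 of the azide, two methyl groups on C5 of the alkene, and two hydrogens on the other alkene carbon, C9. The step drawn here, read from left to right, is a 1,3-dipolar cycloaddition of an azide to an alkene. The azide is a chain of three nitrogens, N1, N7 and N8, with a formal plus charge on N7 and a formal minus charge on N8. The alkene is a small hydrocarbon with one double bond, C5-C9. The product is a triazoline, a five-membered ring of N1, N7, N8, C9 and C5 that carries no formal charge. Two bonds form: N1-C5 joins the vinyl-bearing nitrogen to the dimethyl-bearing carbon, and N8-C9 joins the terminal nitrogen to the methylene carbon. No connection between labelled atoms is gone. N1-N7 drops to a single bond, and C5-C9 drops to a single bond. One set of geometries, optimised at B3LYP-D3(BJ)/def2-SVP, serves both levels; a reaction energy is the difference between the separate, relaxed molecules of the two sides; electronic energies in the gas phase are used throughout. This step's reaction energy is -28.4 kcal/mol at B3LYP-D3(BJ)/def2-SVP and -22.2 kcal/mol at B3LYP-D3(BJ)/def2-TZVP; that is a shift of +6.2 kcal/mol. In this class, with 636 steps counted, the shift has its median at +6.8 kcal/mol; +6.1 kcal/mol to +8.1 kcal/mol holds eight of ten; this step is among those counted and lies inside that span. Given a further step of the class, its reaction energy at B3LYP-D3(BJ)/def2-SVP plus 6.8 kcal/mol stands for the one at B3LYP-D3(BJ)/def2-TZVP, usually to within 1.3 kcal/mol, that span's farthest reach from its median; the margin is on the shift between the two levels alone, not on how accurate either level is. On this step: -28.4 kcal/mol plus 6.8 kcal/mol gives -21.6 kcal/mol; at B3LYP-D3(BJ)/def2-TZVP the calculation gives -22.2 kcal/mol, 0.6 kcal/mol away, inside the margin.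

How often such an estimate holds was counted on some computed cases of the class; for further cases it may hold less often.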